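A forecaster looking at this case has the structures, the bonds that change, the level of theory and the medium, and nothing more: no barrier, no length, no charge from the calculation. The step as drawn is `CO[C:1]1=[CH:2][CH:6]=[CH:3]CC1.C[C:4]#[C:9]C#N>>CO[C@:1]12CC[C@H:3]([CH:6]=[CH:2]1)[C:4](C)=[C:9]2C#N`. The step drawn here, read from left to right, is a Diels-Alder reaction with an alkyne as the dienophile. Here partner A is `CO[C:1]1=[CH:2][CH:6]=[CH:3]CC1`, which bears C1, C2, C3 and C6, and partner B is `C[C:4]#[C:9]C#N`, which bears C4 and C9.

The drawing alone settles a good deal. C1 bears the methoxy group, C4 the methyl group and C9 the cyano group. Partner A is a six-membered ring in which C1 and C3 are also linked through two methylene carbons, and that link stays in place through the step. Two bonds form, C1-C9 and C3-C4. C2-C6 rises to a double bond, while C1-C2 and C6-C3 drop to single bonds and C9-C4 drops to a double bond.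

The forecaster reasoned that the methoxy group on C1 would raise the occupied frontier orbital of partner A and place its largest coefficient on C3. It reasoned that the cyano group would make C4 the most electrophilic carbon of partner B. The forecaster concluded that C3-C4 would join the two best matched carbons and should be the shorter forming bond at the transition state. C1-C9 was expected to lag and to stay the longer of the two. The forecaster assumed that forming bonds at such a transition state would be partly formed, and it judged the transition state to be central. For the barrier, the forecaster thought an alkyne somewhat less reactive than the corresponding alkene. It expected the methyl group on C4 to hinder the carbon that had to bond first. Against this it expected help from the cyano group and from a diene locked by its ring. The forecaster reasoned that the entropic penalty of bringing two molecules together would add to the barrier.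

The calculation can now take these questions one at a time, beginning with the geometry. It locates a saddle point with a single imaginary frequency of 435i cm-1. One of the two forming bonds in the optimised structure is C1-C9 measuring 2.67 Å at the transition state. The forecast of 2.50 Å for C1-C9 came out 0.17 Å too short. The other forming bond is C3-C4 measuring 2.02 Å. The forecast of 2.15 Å for C3-C4 came out 0.13 Å too long, which counts as a hit. For comparison, the product has C1-C9 measuring 1.54 Å at the product end of the path and C3-C4 measuring 1.52 Å.

Charges are IAO charges and bond orders are Wiberg bond orders in the IAO basis, at B3LYP-D3(BJ)/def2-SVP. How far have the two forming bonds come at the saddle point? The structure has C1-C9 with a bond order of 0.14 at the transition state and C3-C4 with a bond order of 0.44. Within partner A it has C2-C6 with a bond order of 1.36, C1-C2 with a bond order of 1.44 and C6-C3 with a bond order of 1.41. Within partner B the alkyne bond is C9-C4 with a bond order of 2.23. C1-C9 stands at 15% of its change in bond order, and C3-C4 stands at 44% of its change in bond order. On average the two forming bonds stand at 29% of their change in bond order. As to the look of the transition state, the blind forecast that the transition state would be central does not hold: the transition state is early.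

Turning to the motion at the saddle point, C1-C9 makes up 10% of the stretching of the two forming bonds in the imaginary mode, and C3-C4 makes up 90% of the stretching of the two forming bonds in the imaginary mode. Between the partners, partner A has given up 0.25 e of charge at the transition state, and partner B has taken up 0.25 e of charge at the transition state. At the frontier orbitals of the separate molecules, the gap from the HOMO of partner B to the LUMO of partner A at B3LYP-D3(BJ)/def2-SVP, 7.7 eV, is larger than the gap from the HOMO of partner A to the LUMO of partner B at B3LYP-D3(BJ)/def2-SVP, 4.0 eV.

The energies remain. The setting, unless another is named: free energy (low modes after Grimme, 1 M), ωB97M-V/def2-TZVP//B3LYP-D3(BJ)/def2-SVP, the gas phase, with a barrier measured from the separated molecules. The cost of deforming each partner comes up here. The electronic distortion energy of partner A at B3LYP-D3(BJ)/def2-SVP in the gas phase, 16.9 kcal/mol, is larger than that of partner B, 15.3 kcal/mol. For the balance at the saddle point, the 16.9 kcal/mol of electronic energy to distort partner A, the 15.3 kcal/mol of electronic energy to distort partner B and the electronic interaction energy of -19.7 kcal/mol between them add up to the barrier of 12.5 kcal/mol in electronic energy above the separated molecules at B3LYP-D3(BJ)/def2-SVP in the gas phase. Across the whole step the calculation has a reaction energy of -31.7 kcal/mol in free energy (low modes after Grimme, 1 M) between the separate, relaxed molecules of the two sides at ωB97M-V/def2-TZVP//B3LYP-D3(BJ)/def2-SVP in the gas phase. The climb comes out as a 32.0 kcal/mol barrier in free energy (low modes after Grimme, 1 M) above the separated molecules at ωB97M-V/def2-TZVP//B3LYP-D3(BJ)/def2-SVP in the gas phase. The blind forecast of 27.0 kcal/mol for the barrier in free energy (low modes after Grimme, 1 M) above the separated molecules at ωB97M-V/def2-TZVP//B3LYP-D3(BJ)/def2-SVP in the gas phase came out 5.0 kcal/mol too low.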